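`[CH:4]#[N+:6][CH2-:8].COC(OC)[CH:5]=[C:2](C)C`

The single change between the two reactions sits on C5 of the alkene: `COC(C=C(C)C)OC` carries a dimethoxymethyl group there, and `CC(C)=CC(F)(F)F` carries a trifluoromethyl group. The other reactant is the same in both, `[CH:4]#[N+:6][CH2-:8]`, with a terminal methylene carbon C8 and a carbon C4 that bears one hydrogen and is triply bonded to N6. As drawn, the formal charges are plus on N6 and minus on C8. The dimethoxymethyl member runs as `[CH:4]#[N+:6][CH2-:8].COC(OC)[CH:5]=[C:2](C)C>>COC(OC)[C@@H:5]1[CH:4]=[N:6][CH2:8][C:2]1(C)C`, and the trifluoromethyl member as `[CH:4]#[N+:6][CH2-:8].C[C:2](C)=[CH:5]C(F)(F)F>>C[C:2]1(C)[CH2:8][N:6]=[CH:4][C@H:5]1C(F)(F)F`. On the alkene, C5 bears one hydrogen and the varied group, and C2 bears two methyl groups. Two bonds form in the same step, C4-C5 and C8-C2, and C5-C2 drops to a single bond. The product in each case is a five-membered ring containing one nitrogen atom and a carbon-nitrogen double bond. The varied group stands directly on a reacting atom, one that gains a new bond.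

What does exchanging one group for the other do to the barrier? How far has each new bond come at the transition state, how evenly do the two bonds grow, and where does the step end?

For the energies, here the level is ωB97M-V/def2-TZVP//B3LYP-D3(BJ)/def2-SVP in the gas phase, energies are told in electronic energy and a barrier is measured from the separated molecules, save where something else is named. In the calculation, from the trifluoromethyl member to the dimethoxymethyl member the barrier in electronic energy above the separated molecules at ωB97M-V/def2-TZVP//B3LYP-D3(BJ)/def2-SVP in the gas phase goes up by 2.2 kcal/mol, from 7.8 kcal/mol to 10.0 kcal/mol.

For the progress of the bonds, the bond orders are of Wiberg's kind, in the IAO basis, at B3LYP-D3(BJ)/def2-SVP. The varied group stands on C5. The bond to examine next is C4-C5, the one formed at that atom, and then C8-C2, formed between the methylene carbon and the carbon with two methyl groups. Along the path, the transition state is early in both members. Setting the two saddle points side by side, the two members are about the same in the mean share of their change in bond order that the two forming bonds have made, the share of its change in bond order that C4-C5 has made, the share of its change in bond order that C8-C2 has made and the synchronicity, all at the transition state. At the transition state of the dimethoxymethyl member, C4-C5 and C8-C2 are about equally far along, and at the transition state of the trifluoromethyl member, C8-C2 and C4-C5 are about equally far along.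

For the end of the step, the reaction energy in electronic energy between the separate, relaxed molecules of the two sides at ωB97M-V/def2-TZVP//B3LYP-D3(BJ)/def2-SVP in the gas phase for the trifluoromethyl member, -74.9 kcal/mol, and that for the dimethoxymethyl member, -74.7 kcal/mol, are about the same. For the two barriers once more, the barrier in electronic energy above the separated molecules at B3LYP-D3(BJ)/def2-SVP in the gas phase for the dimethoxymethyl member, 7.1 kcal/mol, is higher than that for the trifluoromethyl member, 4.3 kcal/mol.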